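The question is what happens, bond by bond and in energy, along the path of `C1CC1[C:8]#[N+:9][CH2-:4].CN(C)C(=O)[C:6]#[N:5]>>CN(C)C(=O)[C:6]1=[N:5][CH2:4][N:9]=[C:8]1C1CC1`.

At the reactant end stand two molecules. In `C1CC1[C:8]#[N+:9][CH2-:4]`, C8 carries the cyclopropyl ring and a triple bond to N9; N9 bears the formal positive charge and is joined to C4, a methylene end with the formal negative charge. In `CN(C)C(=O)[C:6]#[N:5]`, C6 carries the dimethylamide group and a triple bond to N5, and both atoms are formally neutral. The step drawn here, read from left to right, is a 1,3-dipolar cycloaddition of a nitrile ylide to a cyano group.

Read from the drawing, C8 has to bond to C6, and C4 has to bond to N5. Two bonds form, then: C8-C6 and C4-N5. Each of the two reactants supplies one end of each new bond. The product `CN(C)C(=O)[C:6]1=[N:5][CH2:4][N:9]=[C:8]1C1CC1` holds a five-membered ring and keeps the cyclopropyl ring. That new ring runs from C6 to N5, on to C4 and N9, then to C8 and back to C6. C6 keeps the dimethylamide group, C8 keeps the cyclopropyl ring, and C4 stands as a methylene between N5 and N9. C6-N5 is drawn triple in `CN(C)C(=O)C#N` and double in the product, and C8-N9 likewise goes from triple to double. The carbonyl of the dimethylamide group is drawn alike on both sides, and so is the cyclopropyl ring. All ring atoms in the product are formally neutral.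

Now the path itself, from the reactant end onward. What follows is electronic energy at B3LYP-D3(BJ)/def2-SVP in the gas phase, with each barrier counted from the complex of the two partners, wherever nothing else is named. The bond orders are of Wiberg's kind, in the IAO basis. The pairs to look at are C8 with C6 and C4 with N5. 1% of the way along the stretch of the path in which the bonds change, the electronic energy at B3LYP-D3(BJ)/def2-SVP in the gas phase lies 6.7 kcal/mol above the complex of the two partners; C8-C6 measures 2.64 Å (bond order 0.07), C4-N5 measures 3.04 Å (0.04).

Where does the transition state lie? The transition state comes at 38% of the stretch of the path in which the bonds change. Judged by how far the bond changes have come at the transition state, 20% on average (under 40% early, over 60% late), the transition state is early; the per cent of the stretch says where it lies on the way, which is another measure. The path runs in one stage.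

How high is the transition state? The climb to it comes out as a barrier of 8.8 kcal/mol in electronic energy above the complex of the two partners at B3LYP-D3(BJ)/def2-SVP in the gas phase. Beside that stands a barrier of 10.3 kcal/mol in electronic energy above the complex of the two partners at ωB97M-V/def2-TZVP//B3LYP-D3(BJ)/def2-SVP in the gas phase.

Then C8 and C6, and C4 and N5, are the pairs to look at once again. 74% of the way along the stretch of the path in which the bonds change, the electronic energy at B3LYP-D3(BJ)/def2-SVP in the gas phase lies 10.4 kcal/mol below the complex of the two partners; C8-C6 measures 1.73 Å (bond order 0.81), C4-N5 measures 2.09 Å (0.62). The point at 74% of that stretch is not the path's end: its energy stands 45.1 kcal/mol above the minimum at the product end of the path. The step has a -55.5 kcal/mol reaction energy in electronic energy between the minima at the two ends of the path at B3LYP-D3(BJ)/def2-SVP in the gas phase.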